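The methylthio member: `O=c1o[cH:4][c:2](-c2ccccc2)[cH:7][cH:9]1.CS[C:3]#[CH:1]>>CS[C:3]1=[CH:1][C@@H:4]2OC(=O)[C@H:9]1[CH:7]=[C:2]2c1ccccc1`

The hydrogen member: `O=c1o[cH:4][c:2](-c2ccccc2)[cH:7][cH:9]1.[CH:3]#[CH:1]>>O=C1O[C@H:4]2[C:2](c3ccccc3)=[CH:7][C@@H:9]1[CH:3]=[CH:1]2`

The two reactions shown share their class: either one, taken from left to right as drawn, is a Diels-Alder reaction of a 2-pyrone with an alkyne.

Both members start from the same pyrone, a six-membered ring of the carbonyl carbon, the ring oxygen, C4, C2, C7 and C9, with a phenyl group on C2. Written with localised double bonds, this ring has them at C9-C7 and C2-C4. Its partner on the left-hand side is an alkyne with the triple bond C3-C1. The right-hand side of each member is one bicyclic molecule. Two bonds form, C9-C3 and C4-C1, and none breaks. These new bonds close a six-membered carbon ring of C9, C7, C2, C4, C1 and C3, and the carbonyl carbon and the ring oxygen now form a bridge between C9 and C4. On the right-hand side, C9-C7 and C2-C4 are single bonds, while C7-C2 and C3-C1 are double bonds.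

The one change from member to member is the group on C3. The methylthio member has the methylthio group there, attached through sulfur, and the hydrogen member has a hydrogen atom. On the left-hand side, this group sits directly on an alkyne carbon whose bonds change. On the right-hand side, it sits on that same atom, C3, now a ring carbon bonded to C9 and double-bonded to C1.

A difference of 1.0 kcal/mol or less is too close to call; above that, the lower reaction energy is the more negative or less positive one; the structures of reactants and products were optimised once, at B3LYP-D3(BJ)/def2-SVP, and their harmonic frequencies come from that level too; the four reaction energies are computed at B3LYP-D3(BJ)/def2-SVP for the gas phase; either member's reaction energy is a difference between the separate, relaxed molecules of the two sides: right-hand side less left-hand side; zero-point correction means adding, for each molecule, the energy that its harmonic vibrations keep at absolute zero. Taken in electronic energy, the reaction energy is -42.3 kcal/mol in the methylthio member's case and -40.3 kcal/mol in the hydrogen member's; the two differ by 2.0 kcal/mol, with the methylthio member the lower. In the zero-point-corrected energy the reaction energy of the methylthio member is -37.9 kcal/mol and that of the hydrogen member -35.3 kcal/mol; the two differ by 2.6 kcal/mol, with the methylthio member the lower. The hydrogen member's reaction energy less the methylthio member's equals the energy of an exchange on paper, in which the hydrogen member's reaction runs forwards and the methylthio member's backwards. Between electronic energy and the zero-point-corrected energy the shifts in reaction energy are +4.4 kcal/mol for the methylthio member, +5.0 kcal/mol for the hydrogen member: the difference goes from +2.0 kcal/mol to +2.6 kcal/mol, a change of 0.6 kcal/mol. Within the class (533 counted pairs from 315 reactions), this change of the kind of energy shifts a reaction energy by 4.2 kcal/mol and the difference within a pair by 0.2 kcal/mol, median sizes; in eight pairs out of ten the difference changes by at most 0.6 kcal/mol; a lower member is named in electronic energy in 414 pairs; in the zero-point-corrected energy that member stays lower in 393, gives way in none, and the call is too close in 21; this pair was itself counted. On a further pair from this class, no correction is applied: the difference in electronic energy is taken over in the zero-point-corrected energy, and eight times out of ten that misses by 0.6 kcal/mol or less; in 393 of the 414 ranked pairs the lower member stays the same; for a single reaction energy the median shift is 4.2 kcal/mol, two times the difference's 0.2 kcal/mol or more; the accuracy of the harmonic treatment is not what these counts test. For this pair the rule is off by 0.6 kcal/mol, a miss within the 0.6 kcal/mol that covers eight pairs in ten; in electronic energy as in the zero-point-corrected energy, the lower reaction energy belongs to the methylthio member.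

How often such an estimate holds was counted on some computed cases of the class; for further cases it may hold less often.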